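`O=C(C(F)(F)F)[C:2]#[N+:6][S-:8].C/[CH:7]=[N:9]/c1ccccc1`

Two bonds have to be made, C2-N9 and S8-C7, in this reaction: `O=C(C(F)(F)F)[C:2]#[N+:6][S-:8].C/[CH:7]=[N:9]/c1ccccc1>>C[C@@H:7]1[S:8][N:6]=[C:2](C(=O)C(F)(F)F)[N:9]1c1ccccc1`. As drawn, from left to right, this step is a 1,3-dipolar cycloaddition of a nitrile sulfide to an imine.

The left-hand partner is `O=C([C:2]#[N+:6][S-:8])C(F)(F)F`. Its chain runs from a carbonyl group through C2 to N6 and ends at S8. C2 is triple-bonded to N6, N6 carries a formal plus charge, and S8, the terminal atom, carries a formal minus charge. The carbonyl carbon attached to C2 also bears a trifluoromethyl group. The other partner is `C/[CH:7]=[N:9]/c1ccccc1`, an imine with a double bond between C7 and N9. C7 bears a methyl group and one hydrogen, and N9 bears a phenyl ring. On the right stands `C[C@@H:7]1[S:8][N:6]=[C:2](C(=O)C(F)(F)F)[N:9]1c1ccccc1`, one neutral molecule with a five-membered ring made of C2, N6, S8, C7 and N9. The new C2-N9 bond joins the carbon end of the chain to the imine nitrogen, and the new S8-C7 bond joins its sulfur end to the imine carbon. N9-C7 drops to a single bond. C2-N6, a triple bond on the left, is a double bond on the right. Neither N6 nor S8 has a formal charge in the product. C7 now holds four different substituents, namely hydrogen, methyl, S8 and N9, and the drawing gives it one configuration. N9 now has three single bonds, to C2, to C7 and to the phenyl ring.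

The geometries come from B3LYP-D3(BJ)/def2-SVP and stay the same at both levels; the comparison is of electronic energies in the gas phase; a reaction energy is the difference between the separate, relaxed molecules of the two sides. From M06-2X/def2-TZVP to ωB97M-V/def2-TZVP this step's reaction energy goes from -45.7 kcal/mol to -51.0 kcal/mol: the reaction energy shifts by -5.3 kcal/mol. In this class, with 71 steps counted, the shift has a median of -4.5 kcal/mol, eight of ten from -5.2 kcal/mol to -3.7 kcal/mol; not among those counted, this step lies under that span. On a further step of the class, the class's rule gives that step's reaction energy at ωB97M-V/def2-TZVP as the one at M06-2X/def2-TZVP less 4.5 kcal/mol, usually to within 0.8 kcal/mol (how far that span reaches from its median); that margin is on the change of level alone. Worked on this step, -45.7 kcal/mol less 4.5 kcal/mol makes -50.2 kcal/mol, where ωB97M-V/def2-TZVP gives -51.0 kcal/mol; the two values lie 0.8 kcal/mol apart, inside the margin; if the 4.5 kcal/mol is left out, the gap comes to 5.3 kcal/mol; since the margin is the span's longer side, a step beyond the end nearer the median can still lie inside it.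

How often such an estimate holds was counted on some computed cases of the class; for further cases it may hold less often.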